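The structures are these: `c1([C@@]2(O[C@@H]([C@@H](O)[C@H]2O)CO)C#N)cc(C#N)c2n1[n:5]cnc2N.C=C[CH2:3][Br:8]>>O1[C@H](CO)[C@@H](O)[C@H]([C@]1(C#N)c1cc(C#N)c2c(N)nc[n+:5]([CH2:3]C=C)n21)O.[Br-:8]`. In the substrate N5 is a ring atom with two neighbours, the ring-fusion nitrogen and a ring carbon that bears one hydrogen, and it carries no substituent. In the allyl bromide C3 is a methylene carbon bonded to Br8 and to the vinyl group. The change drawn is a substitution of halide by a pyridine-type nitrogen. N5-C3 forms and C3-Br8 breaks, and the products are a cation with its formal positive charge on N5 and a bromide anion. How high is the barrier of this step? Which kind of energy stands behind the number, and from which zero is it counted?

A convention comes first: values are gas-phase electronic energy, measured from the separated molecules, except where stated. Behind both geometries and energies stands OrbMol v2, which is a neural network potential. On this footing the saddle point carries a 34.2 kcal/mol barrier, in electronic energy, above the separated molecules. The path was followed from a single initial conformer.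

What happens to this number when the kind of energy changes? The next kind here is free energy with low modes treated after Grimme: the entropy of each vibration lies between that of a harmonic oscillator and that of a free rotor, and the softer the vibration, the closer it comes to the rotor, while zero-point energy and enthalpy remain harmonic. In free energy (1 atm, 298 K, Grimme's treatment of low modes), the barrier from the separated molecules lies 15.8 kcal/mol above its value in electronic energy. The saddle point then carries a 50.0 kcal/mol barrier, in free energy, above the separated molecules.

With two partners, what happens when the zero changes? Counting from the two partners' complex instead of the separate molecules adds 7.6 kcal/mol to the electronic barrier. The same saddle point carries a 41.8 kcal/mol barrier, in electronic energy, above the complex of both partners. In free energy it carries a 43.8 kcal/mol barrier, in free energy, above the complex of both partners. The potential approximates ωB97M-V/def2-TZVPD.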